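We begin with the frontier orbitals of the two molecules on the board, in this reaction: `CC(=O)[C:2]#[N+:3][N-:8]C.c1coc([CH:6]=[O:7])n1>>CC(=O)[C:2]1=[N:3][N:8](C)[C@@H:6](c2ncco2)[O:7]1`. Partner A is `C[N-:8][N+:3]#[C:2]C(C)=O`, which bears C2, N3 and N8, and partner B is `[O:7]=[CH:6]c1ncco1`, which bears C6 and O7. Partner A has the HOMO of partner A at -6.5 eV at B3LYP-D3(BJ)/def2-SVP and the LUMO of partner A at -1.5 eV at B3LYP-D3(BJ)/def2-SVP. Partner B has the HOMO of partner B at -7.6 eV at B3LYP-D3(BJ)/def2-SVP and the LUMO of partner B at -2.3 eV at B3LYP-D3(BJ)/def2-SVP. You can pair a filled level with an empty one across the partners in two ways. Which pairing sits closer in energy? The gap from the HOMO of partner B to the LUMO of partner A at B3LYP-D3(BJ)/def2-SVP, 6.0 eV, is larger than the gap from the HOMO of partner A to the LUMO of partner B at B3LYP-D3(BJ)/def2-SVP, 4.2 eV.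

Now read the drawing, atom by atom. The step drawn here, read from left to right, is a 1,3-dipolar cycloaddition of a nitrile imine to a carbonyl group. C2 carries the acetyl group and is drawn with a triple link to N3, which bears a formal plus charge. N3 is joined to N8, which bears a formal minus charge and a methyl group. C6 is the aldehyde carbon: it holds one hydrogen, it is double-bonded to O7, and it is attached to the neighbouring ring at the carbon between that ring's oxygen and nitrogen. What must happen to these atoms? Two bonds form, C2-O7 and N8-C6, and a new ring of five atoms closes through C2, N3, N8, C6 and O7. In the product, O7-C6 has dropped to a single bond, C2-N3 is drawn double, and the formal charges are gone.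

How long are the new bonds at the saddle point, and how far has each come? The optimised structure has lengths of 2.09 Å for C2-O7 and 2.14 Å for N8-C6 at the transition state. Compare that with C2-O7 at 1.38 Å at the product end of the path and N8-C6 at 1.47 Å. For the next numbers, note that bond orders are Wiberg bond orders in the IAO basis, at B3LYP-D3(BJ)/def2-SVP. The two new links stand at C2-O7 with a bond order of 0.24 at the transition state and N8-C6 with a bond order of 0.29. What does that mean as progress? C2-O7 has covered 24% of the way to its product bond order, and N8-C6 has covered 30% of the way to its product bond order. Where does this place the saddle point on the path? This is an early transition state, and the path has a single stage.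

Now for energies. From here on, unless something else is named, an energy here is an electronic energy at ωB97M-V/def2-TZVP on geometries from B3LYP-D3(BJ)/def2-SVP in the gas phase, and a barrier is counted from the separated molecules. What does it cost to bend each partner into shape? The electronic distortion energy of partner A at B3LYP-D3(BJ)/def2-SVP in the gas phase, 16.5 kcal/mol, is larger than that of partner B, 4.2 kcal/mol. And what do the bent partners offer each other? The calculation gives an electronic interaction energy of -22.0 kcal/mol between the two distorted partners at the transition state at B3LYP-D3(BJ)/def2-SVP in the gas phase. How high is the climb from the separated molecules? You are looking at a barrier in electronic energy above the separated molecules at ωB97M-V/def2-TZVP//B3LYP-D3(BJ)/def2-SVP in the gas phase that comes to 2.8 kcal/mol. And where does the step end? It ends with a reaction energy of -56.0 kcal/mol in electronic energy between the separate, relaxed molecules of the two sides at ωB97M-V/def2-TZVP//B3LYP-D3(BJ)/def2-SVP in the gas phase.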